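The reactant `NC(=O)[C@H:6]1[CH2:8][NH:7]1` is a ring of three atoms: two carbons and a nitrogen. C6 carries the carboxamide group and a hydrogen of its own. C8 is a methylene carbon, and H8 is one of its hydrogens. N7 joins both carbons and keeps its hydrogen throughout. With labels the step is written `NC(=O)[C@@H:6]1[NH:7][CH2:8]1>>NC(=O)[CH2:6][NH+:7]=[CH-:8]`.

What must happen can be read from the two drawings. C6-C8 breaks, and that opens the ring. C8-H8 breaks and C6-H8 forms, so the hydrogen moves from one carbon to its neighbour. In the product `[CH-:8]=[NH+:7][CH2:6]C(N)=O` N7 is drawn with a positive charge and a double bond to C8, and C8 with a negative charge and a single hydrogen left on it.

Which change would come first? The forecaster reasoned that the carbonyl of the carboxamide group could take up negative charge at C6 as the ring bond lengthens. It reasoned that the lone pair on N7 could support positive charge at C8. The hydrogen transfer should make sense only once this separation of charge exists, in the forecaster's view. The ring bond was therefore expected to go before the hydrogen leaves C8, and the path was expected to show a ring opening and then a hydrogen shift across one saddle point.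

Where would the saddle point lie, and how high? The forecaster judged that the product should stand well above the reactant, so that the saddle point should look like the product. The forecaster thought the barrier would have to cover both the opening of the ring and an awkward hydrogen transfer.

Two conventions are needed for what comes next. For the energies, the level is B3LYP-D3(BJ)/def2-SVP in the gas phase and the energies are given in electronic energy, unless something else is named; a barrier is counted from the minimum at the reactant end of the path. For the bonds, bond orders are Wiberg bond orders in the IAO basis.

Where do the three atoms C6, C8 and H8 stand at the start of the stretch? The thing to look at is the distance from H8 to C6 beside the ring bond: at 3% of the stretch of the path in which the bonds change the electronic energy at B3LYP-D3(BJ)/def2-SVP in the gas phase is 29.4 kcal/mol above the minimum at the reactant end of the path, with C6-H8 at 1.94 Å (bond order 0.02), C8-H8 at 1.11 Å (0.91), C6-C8 at 1.72 Å (0.87).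

The next place to look is the middle of the stretch, again at the hydrogen between its two carbons and at the ring bond. There, at 50% of that stretch the energy is 73.3 kcal/mol, with C6-H8 at 1.24 Å (bond order 0.54), C8-H8 at 1.45 Å (0.35), C6-C8 at 1.84 Å (0.48).

Do the bonds go in a sequence? On the ring bond and the bond that gives up the hydrogen, the blind forecast that C6-C8 would change before C8-H8 along the path has the numbers leaning against it: by the middle of the stretch they put C8-H8 ahead, though not by enough on every measure for a firm call. As to the number of stages, the forecast that the path would run in two stages does not hold: the path runs in one stage.

Where is the top of the path? In the calculation the transition state lies at 58% of the stretch of the path in which the bonds change. The blind forecast that the transition state would be late holds: judged by how far the bond changes have come, the transition state is late.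

How high is that top? The path's own level yields a 73.9 kcal/mol barrier in electronic energy above the minimum at the reactant end of the path at B3LYP-D3(BJ)/def2-SVP in the gas phase. A single-point energy on the same geometries comes out as a 72.2 kcal/mol barrier in electronic energy above the minimum at the reactant end of the path at ωB97M-V/def2-TZVP//B3LYP-D3(BJ)/def2-SVP in the gas phase. Concerning the height, the blind forecast of 55.0 kcal/mol for the barrier in electronic energy above the minimum at the reactant end of the path at B3LYP-D3(BJ)/def2-SVP in the gas phase came out 18.9 kcal/mol too low.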